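The bonds to make and break, in `COC[N:9]([CH:6]=[O:4])[Si:5](C)(C)C>>COC/[N:9]=[CH:6]/[O:4][Si:5](C)(C)C`, are Si5-O4 and Si5-N9. As drawn, from left to right, this step is a 1,3-shift of a silyl group from nitrogen to oxygen. Start with the reactant, `COC[N:9]([CH:6]=[O:4])[Si:5](C)(C)C`: a formamide with no hydrogen on nitrogen. N9 carries three groups: the formyl carbon C6, a methoxymethyl group through its methylene carbon, and the trimethylsilyl group through Si5. C6 bears one hydrogen and is double-bonded to O4, and O4 has no other partner. N9, C6 and O4 make a three-atom chain, with Si5 attached at the nitrogen end. Si5 has three methyl groups and N9 as its four neighbours in the reactant. Si5-N9 breaks, and Si5-O4 forms at the oxygen end of that same chain. N9-C6 rises to a double bond. C6-O4 drops to a single bond. What is new in `COC/[N:9]=[CH:6]/[O:4][Si:5](C)(C)C`: O4 now links C6 to silicon, and N9 bears the methoxymethyl group and a double bond to C6, with no silicon on it. The geometries come from B3LYP-D3(BJ)/def2-SVP; the barriers, electronic energies in the gas phase, count from the reactant at its lowest located minimum. This step's barrier reads 24.0 kcal/mol at B3LYP-D3(BJ)/def2-SVP and 23.1 kcal/mol at B3LYP-D3(BJ)/def2-TZVP, a move by -0.9 kcal/mol. In its class, 185 steps computed alike, the same change comes to -0.5 kcal/mol in the median and to between -0.9 kcal/mol and -0.2 kcal/mol in eight of ten: this step lies at the lower edge of that span. For a next step computed alike expect the barrier at B3LYP-D3(BJ)/def2-TZVP within 0.4 kcal/mol of its barrier at B3LYP-D3(BJ)/def2-SVP plus the class's median: in the class itself that held for eight of ten or more of the steps. This step's own barriers, 24.0 kcal/mol at B3LYP-D3(BJ)/def2-SVP and 23.1 kcal/mol at B3LYP-D3(BJ)/def2-TZVP, differ by 0.9 kcal/mol; adding the median gives 23.5 kcal/mol and leaves 0.4 kcal/mol: within the allowance. This step is one of the 185 steps counted.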